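Student: When `CC/[CH:5]=[N+:4](/C)[O-:3].CCC[CH:9]=[CH2:8]>>CCC[C@@H:9]1[C@@H:5](CC)[N:4](C)[O:3][CH2:8]1` runs, how high is the barrier, and where along the path does it stand?

Tutor: Let us start with the bonds that have to be made and broken. Two new bonds form, C5-C9 and O3-C8. No bond comes apart entirely, yet two double bonds of the drawing are lost: C5-N4 drops to a single bond, and C9-C8 drops to a single bond.

Now read the partners atom by atom. In `CC/[CH:5]=[N+:4](/C)[O-:3]` the carbon C5 carries an ethyl group and one hydrogen, and it is double-bonded to N4. N4 carries a methyl group and the formal positive charge, and it is bonded to O3, which carries the formal negative charge. In `CCC[CH:9]=[CH2:8]` the double bond runs between C9, which carries a propyl group, and C8, a methylene end. The chain C5, N4, O3 thus meets the double bond with both of its ends: C5 is joined to C9, and O3 is joined to C8.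

The product `CCC[C@H:9]1[CH2:8][O:3][N:4](C)[C@@H:5]1CC` has a five-membered ring, with one oxygen, one nitrogen and three carbons. Walking round it gives O3, N4, C5, C9, C8 and back to O3. The ethyl group stands on C5, the propyl group on C9 and the methyl group on N4.

As drawn, from left to right, this step is a 1,3-dipolar cycloaddition of a nitrone to an alkene. The transition state on this path is endo, with propyl as the reference group.

What is open now is where the transition state lies, how high it stands, and what position it holds between the two ends. Two conventions come in here. What follows is electronic energy at B3LYP-D3(BJ)/def2-SVP in the gas phase, with each barrier counted from the complex of the two partners, wherever nothing else is named. By bond order is meant the Wiberg bond order in the IAO basis.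

Where does the transition state lie? The transition state comes at 51% of the stretch of the path in which the bonds change. The atoms to look at there are C5 and C9, and O3 and C8. At 51% of the stretch of the path in which the bonds change, the electronic energy at B3LYP-D3(BJ)/def2-SVP in the gas phase is 16.3 kcal/mol above the complex of the two partners, with C5-C9 at 2.14 Å (bond order 0.41), O3-C8 at 2.12 Å (0.37).

How high is the barrier, then? The climb comes out as a barrier that comes to 16.3 kcal/mol above the complex of the two partners, in electronic energy at B3LYP-D3(BJ)/def2-SVP in the gas phase. Beside it stands a barrier that comes to 20.0 kcal/mol above the complex of the two partners, in electronic energy at ωB97M-V/def2-TZVP//B3LYP-D3(BJ)/def2-SVP in the gas phase.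

Is this transition state early, central or late? Early or late is judged here by the bond orders: on average the two forming bonds have come 40% of their way at the transition state (early under 40%, late over 60%), which makes it central; the place on the way, in per cent of the stretch, is a second measure. Along the path the bonds change in one stage.

The atoms to look at next are again C5, C9, O3 and C8. At 99% of the stretch of the path in which the bonds change, the electronic energy at B3LYP-D3(BJ)/def2-SVP in the gas phase is 12.9 kcal/mol below the complex of the two partners, with C5-C9 at 1.63 Å (bond order 0.93), O3-C8 at 1.56 Å (0.89). The point at 99% of that stretch is not the path's end: its energy stands 8.7 kcal/mol above the minimum at the product end of the path. The calculation gives a reaction energy that comes to -21.6 kcal/mol between the minima at the two ends of the path, in electronic energy at B3LYP-D3(BJ)/def2-SVP in the gas phase.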